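The ketone `[CH2:7]=[CH:9][C:2](=[O:1])C(F)(F)F` carries the trifluoromethyl group on its carbonyl carbon C2, which also bears the oxygen O1 and the vinyl unit with the carbons C9 and C7. The alkene `[CH2:4]=[C:5](C)c1c(F)c(F)c(F)c(F)c1F` bears a methyl group and a pentafluorophenyl ring on C5, and its other carbon, C4, is a methylene end. The reaction as drawn is `FC(F)(F)[C:2]([CH:9]=[CH2:7])=[O:1].C[C:5](c1c(F)c(F)c(F)c(F)c1F)=[CH2:4]>>C[C@:5]1(c2c(F)c(F)c(F)c(F)c2F)[O:1][C:2](C(F)(F)F)=[CH:9][CH2:7][CH2:4]1`. As drawn, from left to right, this step is a hetero-Diels-Alder reaction of a heterodiene with an alkene. Two bonds form: C7-C4 and O1-C5. C2-O1 drops to a single bond, C9-C2 rises to a double bond, and C7-C9 and C4-C5 each drop to a single bond. The product holds a ring of six atoms with O1 in it.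

From these structures the forecaster expected C4 to be the nucleophilic carbon and C7 the electrophilic terminus. It reasoned that the methyl group on C5 would stabilize positive charge building there. C7-C4 should therefore form first, and O1-C5 should close afterward. The forecaster reasoned that a diene bearing a strong acceptor would be reactive, and it guessed a figure for the barrier above the complex from that. The forecaster expected an early transition state because the carbon-carbon bond should carry the work of the step and the ring closure should be exothermic. It expected no intermediate, with a single stage through one transition state.

The setting, unless another is named: electronic energy, B3LYP-D3(BJ)/def2-SVP, the gas phase, with a barrier measured from the complex of the two partners. The bond orders are of Wiberg's kind, in the IAO basis and the charges are IAO charges. Take the pairs C7, C4 and O1, C5: 24% into the stretch of the path in which the bonds change, the electronic energy at B3LYP-D3(BJ)/def2-SVP in the gas phase stands at 13.5 kcal/mol above the complex of the two partners; C7-C4 is 2.19 Å long (bond order 0.27), O1-C5 is 2.55 Å long (0.08).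

Where does the transition state lie? The transition state comes at 36% of the stretch of the path in which the bonds change. The blind forecast that the transition state would be early holds: the two forming bonds have made 34% of their change in bond order at the transition state, on average: by that measure (under 40% early, over 60% late) it is early; where it lies on the way, in per cent of the stretch, is another measure.

How high is the barrier? The calculation gives a barrier of 21.6 kcal/mol above the complex of the two partners, in electronic energy at ωB97M-V/def2-TZVP//B3LYP-D3(BJ)/def2-SVP in the gas phase. For the path itself it gives a barrier of 15.8 kcal/mol above the complex of the two partners, in electronic energy at B3LYP-D3(BJ)/def2-SVP in the gas phase. The blind forecast of 15.0 kcal/mol for the barrier in electronic energy above the complex of the two partners at B3LYP-D3(BJ)/def2-SVP in the gas phase came out 0.8 kcal/mol too low, which counts as a hit.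

Do C7-C4 and O1-C5 change together or one after the other? The blind forecast that C7-C4 would change before O1-C5 along the path holds: along the path C7-C4 changes before O1-C5. In figures, C7-C4 has made half of its change by 35% of the stretch of the path in which the bonds change, and O1-C5 has made half of its change by 67% of that stretch.

Then C7-C4 and O1-C5 once again: 51% into the stretch of the path in which the bonds change, the electronic energy at B3LYP-D3(BJ)/def2-SVP in the gas phase stands at 11.7 kcal/mol above the complex of the two partners; C7-C4 is 1.69 Å long (bond order 0.82), O1-C5 is 2.35 Å long (0.27). The path goes on beyond the point at 51% of that stretch: the energy there is still 36.9 kcal/mol above the minimum at the product end of the path. The step has a reaction energy that comes to -25.2 kcal/mol between the minima at the two ends of the path, in electronic energy at B3LYP-D3(BJ)/def2-SVP in the gas phase.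

How many stages does the path have? The blind forecast that the path would run in one stage holds: the path has a single stage.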